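Which bonds have to be made and broken in `CC(C)/[N:2]=[CH:7]/[CH:9]=[CH:5]\[O:8][SiH:6](C)C>>CC(C)[N:2](/[CH:7]=[CH:9]\[CH:5]=[O:8])[SiH:6](C)C`?

The step drawn here, read from left to right, is a 1,5-shift of a silyl group from oxygen to nitrogen. N2-Si6 forms and O8-Si6 breaks.

What stands at the reacting atoms of the reactant? It is one open chain of five atoms: N2, C7, C9, C5 and O8. N2 carries an isopropyl group and a double bond to C7. C7 is joined by a single bond to C9, C9 by a double bond to C5, and C5 by a single bond to O8. Each of these three carbons bears one hydrogen. O8 carries Si6, and Si6 bears one hydrogen and two methyl groups.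

Which bonds of the chain change as drawn? N2-C7 drops to a single bond, C7-C9 rises to a double bond, C9-C5 drops to a single bond, and C5-O8 rises to a double bond.

What is new in the product? N2 is now an amine nitrogen bearing Si6, the isopropyl group and C7. O8 is now the oxygen of an aldehyde group at C5.

Counted from the reactant at its lowest located minimum: electronic energies, gas phase, geometries from B3LYP-D3(BJ)/def2-SVP throughout. The barrier of this step: 3.0 kcal/mol at B3LYP-D3(BJ)/def2-SVP; 6.9 kcal/mol at B3LYP-D3(BJ)/def2-TZVP; the move, +3.9 kcal/mol. The class's own record, 64 steps computed alike: a median move of +1.1 kcal/mol, eight of ten from +0.7 kcal/mol to +3.0 kcal/mol: this step lies over the upper end of that span. Here the allowance outweighs the class's median move, +1.1 kcal/mol; take the barrier at B3LYP-D3(BJ)/def2-SVP of a next step computed alike and add the median of its class; the barrier at B3LYP-D3(BJ)/def2-TZVP should lie within 1.9 kcal/mol of that: in the class itself that held for eight of ten or more of the steps. Left as it stands, this step's 3.0 kcal/mol at B3LYP-D3(BJ)/def2-SVP lies 3.9 kcal/mol from its barrier at B3LYP-D3(BJ)/def2-TZVP; the sum with the median, 4.1 kcal/mol, is 2.8 kcal/mol off, outside the allowance. The 64 steps counted include this step.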